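`C[CH:2]=[CH2:3].C1CCC([C:4](=[O:8])[O:10][OH:6])C1>>C[C@@H:2]1[CH2:3][O:6]1.C1CCC([C:4]([OH:8])=[O:10])C1`

`FC(F)(F)[CH:2]=[CH2:3].C1CCC([C:4](=[O:8])[O:10][OH:6])C1>>FC(F)(F)[C@H:2]1[CH2:3][O:6]1.C1CCC([C:4]([OH:8])=[O:10])C1`

Each of the two reactions drawn here, read from left to right, is an epoxidation of an alkene by a peracid (the Prilezhaev reaction).

One change between the two structures: the group on C2. The methyl member has a methyl group there, the trifluoromethyl member a trifluoromethyl group, and everything else in the reactants is identical. The alkene is propene in the methyl member and trifluoropropene, with all three fluorines on the carbon attached to C2, in the trifluoromethyl member. C3 is the methylene end of the double bond and C2 its inner carbon. The oxidant in both is one peracid, a peroxy acid built on a cyclopentane ring. C4 is its carbonyl carbon, double-bonded to O8 and single-bonded to O10, and the peroxy chain runs from O10 through O6 to H6.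

Bond changes, identical in both reactions: O6 is the oxygen passed to the alkene. O6-O10 breaks and O6-H6 breaks. C3-O6 and C2-O6 form, and H6-O8 forms. In the alkene, C3-C2 drops to a single bond. In the acid, C4-O8 drops to a single bond and O10-C4 rises to a double bond.

The changed group sits directly on C2, an atom that takes on a new bond. Products: an epoxide whose ring holds C2, C3 and O6, with the member's group still on C2, and cyclopentanecarboxylic acid, with the former H6 now on O8.

Both media use one set of geometries, optimised in the gas phase; a barrier means, for both members, the height above the separated molecules; two barriers that lie 1.0 kcal/mol or less apart count as too close to call; all barriers here are electronic energies from one level, B3LYP-D3(BJ)/def2-SVP.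

The barriers in the gas phase are 13.2 kcal/mol for the methyl member and 18.6 kcal/mol for the trifluoromethyl member; between the two lies a gap of 5.4 kcal/mol, the methyl member being the lower.

In a conductor-like polarizable continuum model of acetonitrile the calculation gives 10.7 kcal/mol for the methyl member and 17.2 kcal/mol for the trifluoromethyl member; the gap is 6.5 kcal/mol, and the lower barrier is the methyl member's.

Between the gas phase and the conductor-like model of acetonitrile the two barriers move by -2.5 kcal/mol (the methyl member) and -1.4 kcal/mol (the trifluoromethyl member); the gap between the two, counted as the trifluoromethyl member's barrier less the methyl member's, changes from +5.4 kcal/mol to +6.5 kcal/mol, by 1.1 kcal/mol.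

Over 539 counted pairs, made of 397 reactions of this class, a gap moves by 0.5 kcal/mol in the median where a barrier moves by 1.7 kcal/mol (sizes alone), and by 1.3 kcal/mol or less in eight pairs of ten; counted over the 380 pairs whose gap is called in the gas phase: the same order in the conductor-like model of acetonitrile in 320, the other order in 3, too close to call in 57; this pair is one of those counted.

If a further pair of this class is in question, take the gap in the gas phase as the estimate of the gap in the conductor-like model of acetonitrile, usually to within 1.3 kcal/mol; a single barrier is another matter: its median move, 1.7 kcal/mol, is at least twice the gap's, 0.5 kcal/mol; the 1.3 kcal/mol comes from the spread of the gaps' moves and says nothing of the error of the continuum model.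

Worked on this pair: a move of 1.1 kcal/mol, within the allowance of 1.3 kcal/mol; the order of the two holds, with the methyl member the lower in the gas phase as in the conductor-like model of acetonitrile.

How often such an estimate holds was counted on some computed cases of the class; for further cases it may hold less often.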